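Problem as set: the reaction is `[H]/N=[C:7](C)/[C:4](N)=[C:1](/C)[O:9]C>>[H]/N=[C:7](/C)[O:9]C.C[C:1]#[C:4]N`, one molecule giving two. How high is the barrier above the reactant, and where does the transition state sit between the two sides? The convention for the answer comes next.

The energies are electronic energies at B3LYP-D3/TZVP in the gas phase, each side as the set optimised it, each molecule on its own: the energies and the saddle point come from the RGD1 data set, which assigned the saddle point to this reaction with a trained classifier and reports no path followed from it at a DFT level. Ours are the bond orders (Wiberg, IAO basis) and the IAO charges, at B3LYP-D3(BJ)/def2-SVP on the set's geometries.

Solution. Read the structures. In the reactant O9 of the methoxy group is bonded to C1, and C4 carries the amino group and is bonded to the imine carbon C7. In the products O9 is bonded to C7, and the C1-C4 unit is drawn as a triple bond in a molecule of its own. So C7-O9 forms, while C4-C7 breaks and C1-O9 breaks. The reacting atoms C1, C4, C7 and O9 make a ring of four atoms at the saddle point.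

What to expect from the structures alone? The forecaster reasoned that a four-centre elimination giving an alkyne from a closed-shell neutral molecule should be costly. It thought the amino group on C4 and an electrophilic C7 would ease the cost somewhat. The forecaster pictured the oxygen bridging C1 and C7, so that C1-O9 should be stretched well beyond a vinyl ether length. It reasoned that an energy-consuming step should have a late saddle point, so that C7-O9 should be fairly well formed there.

Now the numbers. For the height, the calculation gives an 83.0 kcal/mol barrier above the reactant. The blind forecast of 86.0 kcal/mol for the barrier lies 3.0 kcal/mol over the calculated value. The two sides differ by a reaction energy of 26.5 kcal/mol. The way back has a 56.4 kcal/mol reverse barrier above the separate products.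

Geometry of the four-atom ring: the optimised saddle point has C7-O9 at 1.56 Å and C4-C7 at 1.67 Å and C1-O9 at 1.99 Å at the transition state. On the new bond to oxygen: the forecast of 1.60 Å for C7-O9 is 0.04 Å longer than the calculated value and counts as a hit. For the old one, the forecast of 2.00 Å for C1-O9 is 0.01 Å longer than the calculated value and counts as a hit.

How far has each bond come? By bond order, C7-O9 has made 66% of its change in bond order, C1-O9 has made 66% of its change in bond order, and C4-C7 has made 33% of its change in bond order. Averaged, the three forming and breaking bonds have made 55% of their change in bond order on average. On position: the transition state is central.

In short: a barrier of 83.0 kcal/mol above the reactant at B3LYP-D3/TZVP; a central transition state.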